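Read from the drawn structures, the step `C[B:1](C)[CH2:8]/[CH:9]=[CH:3]/Cc1ccccc1>>C[B:1](C)[C@H:3](Cc1ccccc1)[CH:9]=[CH2:8]` has two methyl groups on boron, boron on one end of a chain of three carbon atoms, and a benzyl group on the other end. The reactant is `C[B:1](C)[CH2:8]/[CH:9]=[CH:3]/Cc1ccccc1` and the product is `C[B:1](C)[C@H:3](Cc1ccccc1)[CH:9]=[CH2:8]`. As drawn, from left to right, this step is a 1,3-borotropic shift of an allylboron compound.

Boron B1 has three carbon neighbours in each structure, and no atom carries a formal charge in either. Two of those neighbours are the methyl groups, which stay on B1 in both structures. The third neighbour is C8 in the reactant and C3 in the product. In the reactant, C8 is a methylene carbon bonded to B1 and to C9. C9 carries one hydrogen and is joined by the double bond to C3. C3 carries one hydrogen and the benzyl group, a methylene carbon with a phenyl ring attached. The double bond is drawn trans, with C8 on C9 and the benzyl group on C3 at opposite sides.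

Four bonds change in this step, all among the atoms B1, C8, C9 and C3. B1-C3 forms and B1-C8 breaks, so boron moves from one end of the three-carbon chain to the other. C8-C9 rises to a double bond, and C9-C3 drops to a single bond. C8 thereby becomes a terminal methylene group, and with C9 it makes up a vinyl group on C3. In the product, C3 bears four different groups: the dimethylboryl group, the benzyl group, the vinyl group and a hydrogen. It is drawn as a defined stereocentre, whereas the reactant has none. The phenyl ring and the benzyl methylene carbon stand outside the bonds that change. Reactant and product are isomers, and the step takes one molecule to one molecule.

Energies are electronic, at B3LYP-D3(BJ)/def2-SVP in the gas phase, counted from the minimum at the reactant end of the path; how far a bond has come means the share made of its change in Wiberg bond order between the path's two ends. 15.2 kcal/mol is the barrier, +2.8 kcal/mol the reaction energy. The saddle point has B1-C3 at 1.77 Å (bond order 0.63) and B1-C8 at 1.89 Å (bond order 0.54). On the mean the two forming and breaking bonds have come 56% of their way at the saddle point; the 52 steps of its class computed alike show a median of 54%, eight of ten between 51% and 58%: this step lies inside that span. Up to a reaction energy of +5.4 kcal/mol, their median, these steps make up the less uphill half, with saddle points at a median of 53%; the other half at 54%: within a point of each other: in this class the two halves do not part; this step is of the less uphill half. Taken class by class, 116 classes computed alike: the classes' saddle points lie at a median of 27% in the third with the most downhill median reaction energies (-107.7 kcal/mol to -31.9 kcal/mol), 40% in the middle third, 51% in the third at the uphill end (-6.0 kcal/mol to +37.8 kcal/mol); this step's class, at +5.4 kcal/mol, belongs to the last third; for related steps textbooks know this direction, the more downhill the earlier the saddle point, as the Hammond postulate. On a next step of this step's class allow for 4 points to either side of the class's median: eight of ten or more of its steps lie within that.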